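What did the forecaster have to go on? I start there. It saw the reactant `CC(C=O)NCO`, the product `CC1NC(O)C1O`, the list of bonds that change, the level and the medium. It saw no energy, no length, no bond order.

I read the same structures myself. The labelled reaction is `CC(N[CH2:2]O)[CH:8]=[O:1]>>CC1N[CH:2](O)[CH:8]1[OH:1]`. C2 is the carbon between the nitrogen and a hydroxyl group, and it carries H2. C8 is the aldehyde carbon, doubly bonded to O1. C2-C8 forms. O1-H2 forms. C2-H2 breaks. C8-O1 drops to a single bond. The product holds a ring of four atoms with the nitrogen in it. The reacting atoms C2, H2, O1 and C8 form a ring of four at the saddle point as well.

Now the forecaster's line of thought. The forecaster pictured a carbon-hydrogen bond adding across the carbonyl group within one molecule, all in a four-centre arrangement. It reasoned that the hydrogen would have to sit in a cramped place between C2 and O1. The forecaster thought the two lone-pair neighbours on C2 should help somewhat. It reasoned that the tether would be too short for a roomier arrangement, so it expected a large barrier whatever the substituents. The forecaster assumed that the small ring would make the product costly and the step uphill. The forecaster inferred that the transition state should therefore be late, with both new bonds expected to look product-like in length.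

I go to the geometry. I ask about the carbon-carbon contact at the saddle point. The optimised structure has a C2-C8 distance of 1.95 Å at the transition state, against a C2-C8 distance of 1.55 Å at the product end of the path. The blind forecast of 2.10 Å for C2-C8 at the transition state came out 0.15 Å too long, which counts as a hit.

Next the hydrogen and its new partner. I find an O1-H2 distance of 1.33 Å, and then an O1-H2 distance of 0.97 Å at the product end of the path. On this second length, the blind forecast of 1.30 Å for O1-H2 at the transition state came out 0.03 Å too short, which counts as a hit.

The old bond to hydrogen needs a look too. It starts with a C2-H2 distance of 1.11 Å at the reactant end of the path and the saddle point shows a C2-H2 distance of 1.58 Å at the transition state.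

How far has each bond come? I need a convention for that: bond orders are Wiberg bond orders in the IAO basis and charges are IAO charges, at B3LYP-D3(BJ)/def2-SVP. In that measure, C2-H2 has made 82% of its change in bond order at the transition state. For the ring-closing bond, C2-C8 has made 46% of its change in bond order. For the bond to oxygen, O1-H2 has made 29% of its change in bond order. Over all of them, the three forming and breaking bonds have made 53% of their change in bond order on average. As to where the saddle point lies, the blind forecast that the transition state would be late does not hold: the saddle point is central.

I check the charges on the moving hydrogen and on the oxygen that takes it. The calculation has H2 with a charge of 0.11 e at the reactant end of the path and H2 with a charge of 0.38 e at the transition state. The oxygen goes from O1 with a charge of -0.38 e at the reactant end of the path to O1 with a charge of -0.62 e at the transition state.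

Now the energies. The convention comes in here: barriers are counted from the minimum at the reactant end of the path; unless something else is named they are given in electronic energy, in the gas phase, at ωB97M-V/def2-TZVP//B3LYP-D3(BJ)/def2-SVP. Between the two ends I get a reaction energy of 5.2 kcal/mol in electronic energy between the minima at the two ends of the path at ωB97M-V/def2-TZVP//B3LYP-D3(BJ)/def2-SVP in the gas phase. What does the climb cost? One functional gives a barrier of 86.4 kcal/mol in electronic energy above the minimum at the reactant end of the path at M06-2X/def2-TZVP//B3LYP-D3(BJ)/def2-SVP in the gas phase. The reference calculation arrives at a barrier of 85.7 kcal/mol in electronic energy above the minimum at the reactant end of the path at ωB97M-V/def2-TZVP//B3LYP-D3(BJ)/def2-SVP in the gas phase. Set against that number, the blind forecast of 52.0 kcal/mol for the barrier in electronic energy above the minimum at the reactant end of the path at ωB97M-V/def2-TZVP//B3LYP-D3(BJ)/def2-SVP in the gas phase came out 33.7 kcal/mol too low.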